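I read the bonds off the drawing: `COc1cccc(-c2cccc[n:1]2)c1.[CH2:9]1[O:5][O:4]1>>COc1cccc(-c2cccc[n+:1]2[O-:5])c1.[CH2:9]=[O:4]`. N1-O5 forms. O5-O4 breaks. O5-C9 breaks. O4-C9 rises to a double bond. The second reactant is a ring of three atoms: one carbon and two oxygens. On the right, O5 is bonded to N1 alone. N1 carries a formal plus charge there, and O5 carries a formal minus charge. C9 and O4 leave as a small molecule of their own. The aryl ring with its methoxy group stands on the carbon next to N1, and none of its bonds is drawn as changing. As drawn, from left to right, this step is an oxidation of a pyridine at nitrogen to its N-oxide by a dioxirane.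

I have three things to settle. How high is the saddle point above the separated molecules? How does that number depend on the method, with the geometries held fixed? Where does the step end?

I need a convention before I quote any energy: the level is ωB97M-V/def2-TZVP//B3LYP-D3(BJ)/def2-SVP in the gas phase, the energies are given in electronic energy and a barrier is counted from the separated molecules, unless something else is named. For this saddle point, the calculation finds a barrier of 17.0 kcal/mol at ωB97M-V/def2-TZVP//B3LYP-D3(BJ)/def2-SVP in the gas phase, in electronic energy, above the separated molecules.

Now I keep the structures and change only the method. With the saddle point and the minima on both sides kept as optimised at B3LYP-D3(BJ)/def2-SVP, the barrier in electronic energy above the separated molecules in the gas phase comes to 3.8 kcal/mol at B3LYP-D3(BJ)/def2-SVP, 3.8 kcal/mol at B3LYP-D3(BJ)/6-31G(d), 17.1 kcal/mol at M06-2X/6-311+G(d,p), 8.2 kcal/mol at PBE0-D3(BJ)/def2-SVP and 17.0 kcal/mol at ωB97M-V/def2-TZVP.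

I take each method in turn against the level of the geometries. I start with the other basis set for the same functional: from B3LYP-D3(BJ)/def2-SVP to B3LYP-D3(BJ)/6-31G(d)//B3LYP-D3(BJ)/def2-SVP the barrier, counted from the separated molecules, moves by 0.0 kcal/mol: the two values count as about the same; both barriers are in electronic energy in the gas phase. Next I swap the functional and the basis set: from B3LYP-D3(BJ)/def2-SVP to M06-2X/6-311+G(d,p)//B3LYP-D3(BJ)/def2-SVP the barrier, counted from the separated molecules, rises by 13.3 kcal/mol; both barriers are in electronic energy in the gas phase. One more functional remains: from B3LYP-D3(BJ)/def2-SVP to PBE0-D3(BJ)/def2-SVP//B3LYP-D3(BJ)/def2-SVP the barrier, counted from the separated molecules, rises by 4.4 kcal/mol; both barriers are in electronic energy in the gas phase.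

That leaves the last question, the energy of the two ends of the path. I get a reaction energy of -32.0 kcal/mol at B3LYP-D3(BJ)/def2-SVP in the gas phase, in electronic energy, between the minima at the two ends of the path. I also get a reaction energy of -25.4 kcal/mol at ωB97M-V/def2-TZVP//B3LYP-D3(BJ)/def2-SVP in the gas phase, in electronic energy, between the minima at the two ends of the path.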